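`C[C@@:7]1(c2ccc(Cl)cc2)[CH:6]=[CH:4][CH2:9][S:2]1(=O)=O`

I start with what sits on the reacting atoms. C7 carries a methyl group and a para-chlorophenyl group. It is also bonded to S2 and to C6, so it bears no hydrogen. C9 is a plain methylene, bonded to S2 and to C4. S2 carries two oxygens. C6 and C4 share the double bond of the ring. That closes a five-membered ring: S2, C7, C6, C4, C9.

I write the step down as drawn: `C[C@@:7]1(c2ccc(Cl)cc2)[CH:6]=[CH:4][CH2:9][S:2]1(=O)=O>>C/[C:7](c1ccc(Cl)cc1)=[CH:6]\[CH:4]=[CH2:9].O=[S:2]=O`

The step drawn here, read from left to right, is a cheletropic loss of sulfur dioxide from a 3-sulfolene to a diene.

Now I commit to the drawn changes. C7-S2 breaks and C9-S2 breaks. C7-C6 rises to a double bond. C4-C9 rises to a double bond. C6-C4 drops to a single bond.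

Next come the expectations from these structures alone. The forecaster reasoned that both ring bonds to sulfur would break in a single transition state with no intermediate. The forecaster argued that the forming diene would make up for much of the bond breaking. Stretching C7-S2 should develop partial radical or cationic character at C7. The forecaster thought that the methyl group and especially the aryl ring would stabilise that character. C7-S2 should therefore loosen first, with C9-S2 following as the sulfur departs. The forecaster judged that a benzylic, fully substituted carbon should bring the barrier below that of the unsubstituted ring. The forecaster reasoned that the conjugated aryl diene would make the energy change less uphill than for the parent ring. The forecaster concluded that the transition state would be central.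

I go to the calculation now. The level is B3LYP-D3(BJ)/def2-SVP in the gas phase and the energies are given in electronic energy, unless something else is named; a barrier is counted from the minimum at the reactant end of the path. By bond order is meant the Wiberg bond order in the IAO basis.

The blind forecast that the path would run in one stage holds: the path runs in one stage.

Where does the transition state lie? The transition state comes at 51% of the stretch of the path in which the bonds change. I look at C7-S2 and C9-S2 there: at 51% of the stretch of the path in which the bonds change the electronic energy at B3LYP-D3(BJ)/def2-SVP in the gas phase is 17.7 kcal/mol above the minimum at the reactant end of the path, with C7-S2 at 2.47 Å (bond order 0.24), C9-S2 at 2.27 Å (0.37).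

The climb in the calculation comes out as a 17.7 kcal/mol barrier in electronic energy above the minimum at the reactant end of the path at B3LYP-D3(BJ)/def2-SVP in the gas phase. Beside it stands a 32.3 kcal/mol barrier in electronic energy above the minimum at the reactant end of the path at ωB97M-V/def2-TZVP//B3LYP-D3(BJ)/def2-SVP in the gas phase. On the height, the blind forecast of 29.0 kcal/mol for the barrier in electronic energy above the minimum at the reactant end of the path at B3LYP-D3(BJ)/def2-SVP in the gas phase lies 11.3 kcal/mol over the calculated value. The blind forecast that the transition state would be central holds: judged by how far the bond changes have come, the transition state is central.

Do C7-S2 and C9-S2 change together or one after the other? The forecast that C7-S2 would change before C9-S2 along the path has the numbers at the transition state leaning in its favour: they put C7-S2 ahead, though not by enough on every measure for a firm call.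

I turn to C7-S2 and C9-S2 once more: at 97% of the stretch of the path in which the bonds change the electronic energy at B3LYP-D3(BJ)/def2-SVP in the gas phase is 8.5 kcal/mol above the minimum at the reactant end of the path, with C7-S2 at 2.79 Å (bond order 0.05), C9-S2 at 2.84 Å (0.07).

The point at 97% of that stretch is not the path's end: its energy stands 10.1 kcal/mol above the minimum at the product end of the path. The calculation gives a -1.6 kcal/mol reaction energy in electronic energy between the minima at the two ends of the path at B3LYP-D3(BJ)/def2-SVP in the gas phase. With the geometries unchanged, a better level, ωB97M-V/def2-TZVP, gives this step a reaction energy of +11.3 kcal/mol. In electronic energy the step is therefore uphill, not downhill.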